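How far along its path does the saddle point of this step lie, and where does that stand among steps of its own kind?

Begin at the reactant end of the path, before any bond has started to change. Written with labels on the reacting atoms, the step is `C/[N:4]=[N+:9](\C)[N-:3]C.C[Se][CH:8]=[CH2:1]>>C[Se][C@H:8]1[N:3](C)[N:9](C)[N:4](C)[CH2:1]1`. The step drawn here, read from left to right, is a 1,3-dipolar cycloaddition of an azimine to an alkene.

Take the left side one molecule at a time. The azimine is a chain of three nitrogen atoms, N4, N9 and N3. N4 carries a methyl group and is drawn with a double bond to N9. N9, the middle atom of the chain, carries a methyl group of its own and a formal positive charge. N3 also carries a methyl group, bears a formal negative charge and is joined to N9 by a single bond.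

The alkene has its double bond between C8 and C1. C1 is a methylene end, with two hydrogens and no other group. C8 bears one hydrogen and a selenium atom, and that selenium carries a methyl group.

Now read across the arrow. Two bonds form: N4-C1 is a new bond between one end of the nitrogen chain and the methylene end of the alkene, and N3-C8 is a new bond between the other end of the chain and the carbon that bears selenium. No bond breaks in this step. N4-N9 drops to a single bond, and C1-C8 drops to a single bond. N9-N3 is drawn as a single bond on both sides of the arrow.

The product is a saturated ring that runs from C8 to N3, N9, N4 and C1, and back to C8. Each of the three ring nitrogens still carries its methyl group, and neither formal charge remains in the drawing. The selenium atom with its methyl group stays on C8, which now has N3 as a neighbour, and C1 remains a methylene group, now bonded to N4. The product is drawn with a defined configuration at C8.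

Between the two ends lies the saddle point, where the five reacting atoms form a ring and the shape is endo. How far have N4-C1 and N3-C8 come at that point?

Counted from the complex of the two partners, the energies are electronic, at B3LYP-D3(BJ)/def2-SVP in the gas phase; how far a bond has come is measured by the share made of its change in Wiberg bond order from end to end of the path. 21.3 kcal/mol is the barrier, -21.1 kcal/mol the reaction energy. The saddle point in numbers: N4-C1 2.03 Å (bond order 0.46) and N3-C8 2.17 Å (bond order 0.39). On the mean the two forming bonds have come 42% of their way at the saddle point; the 183 steps of its class computed alike show a median of 39%, eight of ten between 34% and 42%: this step lies at the upper edge of that span, within a point of its end. Halved at the median of their reaction energies, -29.1 kcal/mol, these steps show a median of 38% at the saddle points of the more downhill half and of 39% in the other half: within a point of each other: in this class the two halves do not part; this step is of the less downhill half. Three classes, computed alike and ordered by their median reaction energies, each with that median and, behind it, the median of how far the bonds have come at its saddle points: 168 steps of the kind a 1,3-dipolar cycloaddition of a nitrile ylide to an alkene: -61.8 kcal/mol, 23%; this step's own class, 183 steps: -29.1 kcal/mol, 39%; 82 steps of the kind a loss of dihydrogen from a cyclohexa-1,4-diene to an arene: -2.6 kcal/mol, 48%. On a next step of this step's class allow for 5 points to either side of the class's median: eight of ten or more of its steps lie within that. At the more reliable ωB97M-V/def2-TZVP the median reaction energy for the 1,3-dipolar cycloaddition of a nitrile ylide to an alkene would be about -70 kcal/mol in place of -61.8 kcal/mol.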